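Start with what sits on the reacting atoms. One molecule, `[CH:4]#[N+:3][O-:2]`, has C4 carrying one hydrogen and joined to N3, and N3 bears O2, with a formal plus on N3 and a formal minus on O2. The other, `CS(=O)(=O)/[N:7]=[CH:6]/c1ccccc1`, has a phenyl ring on C6 and a methylsulfonyl group on N7. Put the two together and the drawing gives `CS(=O)(=O)[N:7]1[CH:4]=[N:3][O:2][C@@H:6]1c1ccccc1`. The phenyl ring stays on C6 and the methylsulfonyl group stays on N7. C4-N7 and O2-C6 are the two new bonds. N7-C6 drops to a single bond. C4-N3 is drawn triple on the left and double on the right. As drawn, from left to right, this step is a 1,3-dipolar cycloaddition of a nitrile oxide to an imine.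

At the saddle point the reacting atoms form a ring of five atoms. That saddle point and the minima on both sides were optimised at B3LYP-D3(BJ)/def2-SVP in gas phase, and every other level here is a single point on those geometries. A chemist reading such a result has three plain questions. How high is the barrier at the level that found the structures? What do the other levels give on those geometries? How far does each stand from the first number?

Energies are given in electronic energy at B3LYP-D3(BJ)/def2-SVP in the gas phase and a barrier is counted from the separated molecules, unless something else is named. For this addition, the optimising level itself gives a 7.2 kcal/mol barrier at B3LYP-D3(BJ)/def2-SVP in the gas phase, in electronic energy, above the separated molecules. The first single point gives a 14.7 kcal/mol barrier at B3LYP/6-31G(d)//B3LYP-D3(BJ)/def2-SVP in the gas phase, in electronic energy, above the separated molecules. With the basis set changed, the calculation has a 14.9 kcal/mol barrier at B3LYP/def2-SVP//B3LYP-D3(BJ)/def2-SVP in the gas phase, in electronic energy, above the separated molecules. Next comes a 12.9 kcal/mol barrier at M06-2X/6-311+G(d,p)//B3LYP-D3(BJ)/def2-SVP in the gas phase, in electronic energy, above the separated molecules. The same step then carries a 15.7 kcal/mol barrier at M06-2X/def2-TZVP//B3LYP-D3(BJ)/def2-SVP in the gas phase, in electronic energy, above the separated molecules. The last level in the set gives a 16.1 kcal/mol barrier at ωB97X-D/def2-TZVP//B3LYP-D3(BJ)/def2-SVP in the gas phase, in electronic energy, above the separated molecules.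

Now the two ends of the path, from the separate molecules to the finished ring. The optimising level has a -35.9 kcal/mol reaction energy at B3LYP-D3(BJ)/def2-SVP in the gas phase, in electronic energy, between the separate, relaxed molecules of the two sides. The first two single points give a -28.8 kcal/mol reaction energy at B3LYP/6-31G(d)//B3LYP-D3(BJ)/def2-SVP in the gas phase, in electronic energy, between the separate, relaxed molecules of the two sides and a -27.4 kcal/mol reaction energy at B3LYP/def2-SVP//B3LYP-D3(BJ)/def2-SVP in the gas phase, in electronic energy, between the separate, relaxed molecules of the two sides. The next two give a -40.4 kcal/mol reaction energy at M06-2X/6-311+G(d,p)//B3LYP-D3(BJ)/def2-SVP in the gas phase, in electronic energy, between the separate, relaxed molecules of the two sides and a -38.6 kcal/mol reaction energy at M06-2X/def2-TZVP//B3LYP-D3(BJ)/def2-SVP in the gas phase, in electronic energy, between the separate, relaxed molecules of the two sides. The last level in the set has a -36.7 kcal/mol reaction energy at ωB97X-D/def2-TZVP//B3LYP-D3(BJ)/def2-SVP in the gas phase, in electronic energy, between the separate, relaxed molecules of the two sides.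

That leaves the third question, taken level by level in the same order. With B3LYP-D3(BJ)/def2-SVP as the reference, B3LYP/6-31G(d)//B3LYP-D3(BJ)/def2-SVP gives a barrier, counted from the separated molecules, that is 7.5 kcal/mol higher, in electronic energy in the gas phase. Separately, at B3LYP-D3(BJ)/def2-SVP, in electronic energy, the D3(BJ) dispersion term lowers the barrier, counted from the separated molecules, by 7.7 kcal/mol. Turning to the next single point, with B3LYP-D3(BJ)/def2-SVP as the reference, M06-2X/6-311+G(d,p)//B3LYP-D3(BJ)/def2-SVP gives a barrier, counted from the separated molecules, that is 5.7 kcal/mol higher, in electronic energy in the gas phase. For the one after it, with B3LYP-D3(BJ)/def2-SVP as the reference, M06-2X/def2-TZVP//B3LYP-D3(BJ)/def2-SVP gives a barrier, counted from the separated molecules, that is 8.5 kcal/mol higher, in electronic energy in the gas phase. And for the last in the set, with B3LYP-D3(BJ)/def2-SVP as the reference, ωB97X-D/def2-TZVP//B3LYP-D3(BJ)/def2-SVP gives a barrier, counted from the separated molecules, that is 8.9 kcal/mol higher, in electronic energy in the gas phase.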